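Which bonds have to be made and which broken in `[cH:3]1[cH:6][n:10][n:11][cH:7][n:5]1.CC(C)C[CH:2]=[CH2:1]>>CC(C)C[C@@H:2]1[C@@H:7]2[N:11]=[N:10][C@@H:6]([CH:3]=[N:5]2)[CH2:1]1`? As drawn, from left to right, this step is a Diels-Alder reaction of an azine with an alkene. C6-C1 and C7-C2 form. That makes two new bonds, and you will find nothing that breaks outright: every other change is a change of bond order. What are the two molecules? The azine `[cH:3]1[cH:6][n:10][n:11][cH:7][n:5]1` is a six-membered ring of three carbons and three nitrogens, and each of its carbons, C3, C6 and C7, carries one hydrogen. Walk round the ring and you meet C3, C6, N10, N11, C7 and N5. C6 and C7 are the ring atoms that take the new bonds, with N10 and N11 between them on one side and C3 and N5 on the other. The alkene `CC(C)C[CH:2]=[CH2:1]` has a methylene end at C1, with two hydrogens. Its other alkene carbon, C2, carries one hydrogen and an isobutyl group. Which end goes where? C1 joins C6, the carbon between C3 and N10. C2, with its isobutyl group, joins C7, the carbon between N11 and N5. And the remaining bonds? C1-C2 drops to a single bond. In the azine ring, C6-N10, N11-C7, C3-C6 and C7-N5 each drop to a single bond. N10-N11 rises to a double bond, and C3-N5 rises to a double bond. What do you have at the end? The product `CC(C)C[C@@H:2]1[C@@H:7]2[N:11]=[N:10][C@@H:6]([CH:3]=[N:5]2)[CH2:1]1` is a bicycle. C6 and C7 are its bridgeheads, each still with its one hydrogen, and three bridges of two atoms join them: N10 with N11, C3 with N5, and C1 with C2. The isobutyl group stands on the bridge carbon C2, next to C7. Counted from the separated molecules; in this class two molecules meet at the saddle point; all at B3LYP-D3(BJ)/def2-SVP, geometries and harmonic frequencies too, as ideal gases at 298.15 K and 1 atm each. A Gibbs free energy of activation adds to the electronic barrier the changes in zero-point energy, thermal enthalpy and, times minus the temperature, entropy. 15.9 kcal/mol in electronic energy, 31.2 kcal/mol in free energy: a correction of +15.3 kcal/mol. Two molecules become one unit at the saddle point, so free motion turns into vibration: the entropy term alone comes to +14.4 kcal/mol. 223 reactions counted for the class: a median correction of +16.0 kcal/mol, four in five between +15.1 kcal/mol and +17.0 kcal/mol; here it lies inside that range. For a further reaction of the class: its electronic barrier plus 16.0 kcal/mol, margin 1.0 kcal/mol: enough in at least four of five counted reactions. Here: 15.9 kcal/mol plus 16.0 kcal/mol makes 31.9 kcal/mol, against 31.2 kcal/mol computed: 0.7 kcal/mol apart, inside the margin.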